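`CS[C:3](=[S:4])[O:9][CH2:7]/[CH:5]=[CH:6]/C(C)=O`

Ring of six atoms at the saddle point: the reacting atoms, in the order S4, C3, O9, C7, C5, C6. Shape at that point: boat. Now the step as drawn: `CS[C:3](=[S:4])[O:9][CH2:7]/[CH:5]=[CH:6]/C(C)=O>>CS[C:3]([S:4][C@H:6](C(C)=O)[CH:5]=[CH2:7])=[O:9]`. The step drawn here, read from left to right, is a [3,3] rearrangement of an O-allylic thiono compound to the S-allylic thiolo compound, drawn as one step.

Reading the left side: C3 carries the methylsulfanyl group, a double bond to S4 and a single bond to O9. O9 is joined to the methylene carbon C7, C7 to C5, and C5 to C6 through a double bond, with an acetyl group on C6. On the right side, S4 is bonded to C6, C6 still carries the acetyl group, C5 and C7 are joined by a double bond, and C3 has a double bond to O9. S4-C6 forms and O9-C7 breaks. C3-O9 rises to a double bond and C7-C5 rises to a double bond, while S4-C3 drops to a single bond and C5-C6 drops to a single bond.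

What I want to keep from this one: how high is the barrier at the level of the geometry? What does each other level give for this same saddle point? By how much does each value differ from the first one? And what is the reaction energy at each level?

The saddle point and the minima on both sides were optimised at B3LYP-D3(BJ)/def2-SVP in the gas phase. Every other level below is a single point on those geometries.

One convention for everything below: unless something else is named, barriers are counted from the reactant at its lowest located minimum and given in electronic energy, in the gas phase, at B3LYP-D3(BJ)/def2-SVP. The calculation's reference value is a barrier of 25.7 kcal/mol at B3LYP-D3(BJ)/def2-SVP in the gas phase, in electronic energy, above the reactant at its lowest located minimum. Now the single points, taken by name, one basis set after another. The first of them comes to a barrier of 25.1 kcal/mol at B3LYP-D3(BJ)/6-31G(d)//B3LYP-D3(BJ)/def2-SVP in the gas phase, in electronic energy, above the reactant at its lowest located minimum. Its neighbour by name has a barrier of 24.7 kcal/mol at B3LYP-D3(BJ)/def2-TZVP//B3LYP-D3(BJ)/def2-SVP in the gas phase, in electronic energy, above the reactant at its lowest located minimum. Moving on to the next name, the single points on those geometries yield a barrier of 33.8 kcal/mol at M06-2X/6-31G(d)//B3LYP-D3(BJ)/def2-SVP in the gas phase, in electronic energy, above the reactant at its lowest located minimum. With its second basis set, that name yields a barrier of 31.7 kcal/mol at M06-2X/6-311+G(d,p)//B3LYP-D3(BJ)/def2-SVP in the gas phase, in electronic energy, above the reactant at its lowest located minimum. The remaining level in my notes has a barrier of 28.8 kcal/mol at PBE0-D3(BJ)/def2-TZVP//B3LYP-D3(BJ)/def2-SVP in the gas phase, in electronic energy, above the reactant at its lowest located minimum.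

Now the other end of the path, the product against the reactant, in the same order of levels. The reference here is a -8.9 kcal/mol reaction energy at B3LYP-D3(BJ)/def2-SVP in the gas phase, in electronic energy, between the reactant and the product, each at its lowest located minimum. The first level on those geometries yields a -7.5 kcal/mol reaction energy at B3LYP-D3(BJ)/6-31G(d)//B3LYP-D3(BJ)/def2-SVP in the gas phase, in electronic energy, between the reactant and the product, each at its lowest located minimum. Its neighbour has a -11.0 kcal/mol reaction energy at B3LYP-D3(BJ)/def2-TZVP//B3LYP-D3(BJ)/def2-SVP in the gas phase, in electronic energy, between the reactant and the product, each at its lowest located minimum. The next name comes to a -6.2 kcal/mol reaction energy at M06-2X/6-31G(d)//B3LYP-D3(BJ)/def2-SVP in the gas phase, in electronic energy, between the reactant and the product, each at its lowest located minimum. Its second basis set has a -9.4 kcal/mol reaction energy at M06-2X/6-311+G(d,p)//B3LYP-D3(BJ)/def2-SVP in the gas phase, in electronic energy, between the reactant and the product, each at its lowest located minimum. The remaining level yields a -10.9 kcal/mol reaction energy at PBE0-D3(BJ)/def2-TZVP//B3LYP-D3(BJ)/def2-SVP in the gas phase, in electronic energy, between the reactant and the product, each at its lowest located minimum.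

Back to the barrier, each single point set against the reference value, same order again. Take the first single point: in electronic energy in the gas phase, the change from B3LYP-D3(BJ)/def2-SVP to B3LYP-D3(BJ)/6-31G(d)//B3LYP-D3(BJ)/def2-SVP moves the barrier, counted from the reactant at its lowest located minimum, by 0.6 kcal/mol: the two values count as about the same. For its neighbour by name, in electronic energy in the gas phase, the change from B3LYP-D3(BJ)/def2-SVP to B3LYP-D3(BJ)/def2-TZVP//B3LYP-D3(BJ)/def2-SVP moves the barrier, counted from the reactant at its lowest located minimum, by 1.0 kcal/mol: the two values count as about the same. Turning to the next name, in electronic energy in the gas phase, the change from B3LYP-D3(BJ)/def2-SVP to M06-2X/6-31G(d)//B3LYP-D3(BJ)/def2-SVP raises the barrier, counted from the reactant at its lowest located minimum, by 8.1 kcal/mol. With its second basis set, in electronic energy in the gas phase, the change from B3LYP-D3(BJ)/def2-SVP to M06-2X/6-311+G(d,p)//B3LYP-D3(BJ)/def2-SVP raises the barrier, counted from the reactant at its lowest located minimum, by 6.0 kcal/mol. And for the remaining level, in electronic energy in the gas phase, the change from B3LYP-D3(BJ)/def2-SVP to PBE0-D3(BJ)/def2-TZVP//B3LYP-D3(BJ)/def2-SVP raises the barrier, counted from the reactant at its lowest located minimum, by 3.1 kcal/mol.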